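Start with the ring as drawn in `C[C:5]1=[N:4]C[CH:3](O)N1`. It has five members. C5 carries a methyl group and is doubly bonded to N4. On its other side C5 is bonded to a ring nitrogen that bears a hydrogen. C3 sits between that nitrogen and a methylene group, and it carries a hydroxyl group and the hydrogen H3. The methylene group links C3 to N4.

In the product `C[C:5]1=[NH+][C-:3](O)C[NH:4]1` the former H3 stands on N4. The C3-H3 bond breaks and the N4-H3 bond forms. C3 is left with a formal negative charge, still holding its hydroxyl group. The ring nitrogen next to C3 now carries a formal positive charge and the double bond to C5. The C5-N4 bond drops to a single bond. A neutral ring has turned into one with separated formal charges on two neighbouring atoms.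

The hydrogen moves from C3 to N4 past the methylene carbon between them. At the saddle point the reacting atoms form a ring of four atoms.

How high is the climb for such a transfer, and how much does the number move when the same structures are evaluated in another way? A convention is needed before any energy: what follows is electronic energy at B3LYP-D3(BJ)/def2-SVP in the gas phase wherever nothing else is named, with each barrier counted from the minimum at the reactant end of the path. The saddle point and the minima on both sides were optimised there, and every other level is a single point on those structures.

For the climb, the calculation gives a barrier of 73.5 kcal/mol in electronic energy above the minimum at the reactant end of the path at B3LYP-D3(BJ)/def2-SVP in the gas phase. The product end of the path lies at a reaction energy of 52.5 kcal/mol in electronic energy between the minima at the two ends of the path at B3LYP-D3(BJ)/def2-SVP in the gas phase.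

What happens when the dispersion correction is left off and the basis set is kept? The calculation then gives a barrier of 73.7 kcal/mol in electronic energy above the minimum at the reactant end of the path at B3LYP/def2-SVP//B3LYP-D3(BJ)/def2-SVP in the gas phase. As for the shift, going from B3LYP-D3(BJ)/def2-SVP to B3LYP/def2-SVP//B3LYP-D3(BJ)/def2-SVP, in electronic energy in the gas phase, moves the barrier, counted from the minimum at the reactant end of the path, by 0.2 kcal/mol, which counts as about the same. For the two ends it gives a reaction energy of 52.6 kcal/mol in electronic energy between the minima at the two ends of the path at B3LYP/def2-SVP//B3LYP-D3(BJ)/def2-SVP in the gas phase.

Next come the two levels with the triple-zeta basis set. For the first of them the calculation gives a barrier of 76.4 kcal/mol in electronic energy above the minimum at the reactant end of the path at M06-2X/def2-TZVP//B3LYP-D3(BJ)/def2-SVP in the gas phase. Here going from B3LYP-D3(BJ)/def2-SVP to M06-2X/def2-TZVP//B3LYP-D3(BJ)/def2-SVP, in electronic energy in the gas phase, raises the barrier, counted from the minimum at the reactant end of the path, by 2.9 kcal/mol. The product end comes out with a reaction energy of 57.3 kcal/mol in electronic energy between the minima at the two ends of the path at M06-2X/def2-TZVP//B3LYP-D3(BJ)/def2-SVP in the gas phase.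

For the remaining level the calculation gives a barrier of 76.1 kcal/mol in electronic energy above the minimum at the reactant end of the path at ωB97M-V/def2-TZVP//B3LYP-D3(BJ)/def2-SVP in the gas phase. The product end is given a reaction energy of 58.5 kcal/mol in electronic energy between the minima at the two ends of the path at ωB97M-V/def2-TZVP//B3LYP-D3(BJ)/def2-SVP in the gas phase. Set against the starting level, going from B3LYP-D3(BJ)/def2-SVP to ωB97M-V/def2-TZVP//B3LYP-D3(BJ)/def2-SVP, in electronic energy in the gas phase, raises the barrier, counted from the minimum at the reactant end of the path, by 2.6 kcal/mol.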